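In `O=[C:2]1[C@@H:3]2[C@@H](c3ncco3)C[C@@H:4]([CH:7]=[CH:5]2)[O:6]1>>O=[C:2]=[O:6].c1coc([C@H]2C[CH:4]=[CH:7][CH:5]=[CH:3]2)n1`, the bonds that have to break are C3-C2 and C4-O6. As drawn, from left to right, this step is a retro-Diels-Alder loss of carbon dioxide from the bicyclic adduct of a 2-pyrone and an alkene. The reactant `O=[C:2]1[O:6][C@@H:4]2[CH:7]=[CH:5][C@H:3]1[C@@H](c1ncco1)C2` is a bicyclic lactone with C3 and C4 as its bridgeheads, joined by three bridges of two atoms each. The first bridge is the ester unit, in which C2 is the carbonyl carbon, bonded to C3, and O6 is the ring oxygen, bonded to C4. The second bridge is the alkene of C5 and C7, with C5 on C3 and C7 on C4. The third bridge is a ring carbon bearing an oxazole ring, bonded to C3, and a methylene group, bonded to C4; the oxazole is attached through its carbon between nitrogen and oxygen. C3 and C4 each carry one hydrogen. The products are carbon dioxide, `O=[C:2]=[O:6]`, made of C2, O6 and the former carbonyl oxygen, and the six-membered carbocycle `[CH:7]1=[CH:4]C[C@H](c2ncco2)[CH:3]=[CH:5]1`. No atom pair unbonded in the reactant is bonded in the products. O6-C2 rises to a double bond, as do C3-C5 and C7-C4, and C5-C7 drops to a single bond. Each reaction energy is taken between the separate, relaxed molecules of the two sides; one set of geometries, optimised at B3LYP-D3(BJ)/def2-SVP, serves both levels; the comparison is of electronic energies in the gas phase. At M06-2X/def2-TZVP this step's reaction energy is -2.4 kcal/mol; at ωB97M-V/def2-TZVP it is -0.9 kcal/mol; that is a shift of +1.5 kcal/mol. In this class, with 384 steps counted, the same change of level shifts the reaction energy by +1.8 kcal/mol in the median, by +1.4 kcal/mol to +2.4 kcal/mol in eight of ten; among those counted, this step lies inside that span. As to a further step of the class, the reaction energy at ωB97M-V/def2-TZVP is estimated as the one at M06-2X/def2-TZVP plus 1.8 kcal/mol, allowing 0.6 kcal/mol, as far as that span reaches from the median; the margin tells how well the one level can stand in for the other in this class, not how accurate either is. Worked on this step, -2.4 kcal/mol plus 1.8 kcal/mol makes -0.6 kcal/mol, against -0.9 kcal/mol at ωB97M-V/def2-TZVP, a gap of 0.3 kcal/mol, inside the margin.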